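How far can the median of a class stand in for one of its members? Let us take one case to the board and walk through it slowly.

We draw the reactant, `C[C:5](C)([C:6](N)=O)[NH:7][CH3:8]`. C5 carries two methyl groups, the amide carbon C6 and the nitrogen N7. N7 in turn carries the methyl carbon C8, and H8 is one of the hydrogens on C8. On the product side we have two molecules, `C[C-:5](C)[NH+:7]=[CH2:8]` and `N[CH:6]=O`. Reading from one drawing to the other, C5-C6 breaks, N7-C8 goes from a single to a double bond, C8-H8 breaks, and C6-H8 forms, so the hydrogen travels from C8 to the departing amide carbon. What stays behind is drawn with a negative formal charge on C5 and a positive one on N7.

What do the members share?

What makes these reactions one class: C6-H8 forms, C5-C6 and C8-H8 break, and C5-N7 changes its computed bond order (in our case it is drawn single on both sides, but gains partial double-bond character in the delocalised ylide product); one reactant molecule; the RGD1 data set, computed anew at B3LYP-D3(BJ)/def2-SVP. Nothing else is shared by rule. The numbers of the class are counted over 43 of the reactions of this class from the RGD1 data set that we have computed anew, each with a path of our own that joins its two ends.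

We start with geometry. How long are the changing bonds at the saddle points of the class? For the new bond to hydrogen we have a median C6-H8 length of 1.47 Å at the transition states of the class. For the bond between the two carbons the spread runs from a 10th-percentile C5-C6 length of 2.18 Å to a 90th-percentile C5-C6 length of 2.70 Å.

Now we ask the card about our own molecule, bond by bond, and then we look at the optimised saddle point. For the bond that forms, the class card's estimate of 1.47 Å for C6-H8 at the transition state, made without this reaction, came out 0.17 Å too long. For the bond between the carbons, the class card's estimate of 2.61 Å for C5-C6 at the transition state, made without this reaction, came out 0.45 Å too long. For the bond to hydrogen that breaks, the class card's estimate of 1.35 Å for C8-H8 at the transition state, made without this reaction, came out 0.21 Å too short. The optimised structure itself has 1.30 Å for C6-H8 and 2.16 Å for C5-C6 and 1.56 Å for C8-H8 at the transition state.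

How far have the two breaking bonds come, one against the other? A word on the yardstick: bond orders are Wiberg bond orders in the IAO basis, at B3LYP-D3(BJ)/def2-SVP. By that yardstick, C8-H8 and C5-C6 are about equally far along at the transition state. As for where on the path this point lies, the saddle point is late.

Only now do we turn to energies, and we need a convention on the board: unless something else is named, an energy here is an electronic energy at ωB97M-V/def2-TZVP on geometries from B3LYP-D3(BJ)/def2-SVP in the gas phase, and a barrier is counted from the minimum at the reactant end of the path.

How high do the barriers of the class lie? Our anchor is a median barrier of the class of 83.9 kcal/mol in electronic energy above the minimum at the reactant end of the path. Around it we write a 10th-percentile barrier of the class of 74.2 kcal/mol at one end. At the other end stands a 90th-percentile barrier of the class of 90.5 kcal/mol.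

What does the card say for our molecule when our molecule is kept out of the count? In the comparison, the class card's estimate of 84.1 kcal/mol for the barrier in electronic energy above the minimum at the reactant end of the path at ωB97M-V/def2-TZVP//B3LYP-D3(BJ)/def2-SVP in the gas phase, made without this reaction, came out 14.3 kcal/mol too high. How good is such an estimate across the set? The count over the set comes to a mean absolute error of 5.2 kcal/mol for the card's own estimate of the barrier in electronic energy (the median of the other members), each member left out in turn.

What remains is the case itself. Between its two ends the calculation finds a reaction energy of 48.0 kcal/mol in electronic energy between the minima at the two ends of the path at ωB97M-V/def2-TZVP//B3LYP-D3(BJ)/def2-SVP in the gas phase. For the climb to the saddle point we write down a barrier of 69.8 kcal/mol in electronic energy above the minimum at the reactant end of the path at ωB97M-V/def2-TZVP//B3LYP-D3(BJ)/def2-SVP in the gas phase.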